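The reactant `C[CH:9](C)[CH2:2][CH2:8][OH:7]` carries two methyl groups and the hydrogen H9 on C9. Next to C9 stands the methylene carbon C2, then the methylene carbon C8, which bears the hydroxyl group made of O7 and H7. On the product side stand `C=C(C)C`, `C=O` and `[H][H]`.

Which bonds have to change? C9-H9 breaks, O7-H7 breaks and C2-C8 breaks, while H9-H7 forms. In the drawn structures C9-C2 rises to a double bond, and C8-O7 rises to a double bond as well. The reacting atoms H9, C9, C2, C8, O7 and H7 form a ring of six atoms at the saddle point.

What would one expect from the structures alone? The forecaster reasoned that four bonds reorganise at once and that expelling dihydrogen from a saturated framework should be costly. It reasoned that the two methyl groups on C9 would steady the positive character left by a hydride-like H9. The forecaster thought that the lone pairs on O7 would help the new carbonyl group and that the six-membered ring should be easy to reach. The forecaster also assumed that a pure gradient-corrected functional would give barriers on the low side. For the geometry, the forecaster pictured the two hydrogens close to each other, at a distance somewhat beyond that of dihydrogen. It thought that the strong hydroxyl bond would keep H7 on oxygen until H9 had come near, so that O7-H7 should be stretched only in part. Turning these lengths into bond orders, the forecaster concluded that O7-H7 would be further along than H9-H7 at the saddle point.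

The energies at B97-D3/def2-mSVP are electronic energies in the gas phase, each side as the set optimised it, the molecules of a side together as one complex: the energies and the saddle point come from the data set of Grambow, Pattanaik and Green, which checked that the motion of the imaginary mode fits the bonds that change and reports no path followed down from the saddle point. Ours, at B3LYP-D3(BJ)/def2-SVP on the set's geometries, are the bond orders (Wiberg, IAO basis), the IAO charges and any energy named at that level.

How long are the four bonds at the saddle point? The optimised structure has 0.82 Å for H9-H7 and 1.69 Å for C9-H9 and 2.06 Å for C2-C8 and 1.48 Å for O7-H7 at the transition state. For the new bond between the hydrogens, the forecast of 0.95 Å for H9-H7 was 0.13 Å too long, which counts as a hit. The forecast of 1.30 Å for O7-H7 was 0.18 Å too short.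

How far has each bond come? By bond order, O7-H7 stands at 73% of its change in bond order, and H9-H7 stands at 66% of its change in bond order. On this pair, the blind forecast that O7-H7 would be further along than H9-H7 at the transition state has the numbers leaning in its favour: they put O7-H7 ahead, though not by enough on every measure for a firm call. Among the three breaking bonds, at the transition state, C9-H9 and O7-H7 are about equally far along, and at the transition state, C2-C8 is less advanced than O7-H7.

Which side does the saddle point look like? On the whole, the four forming and breaking bonds have made 68% of their change in bond order on average at the transition state, and this is a late transition state.

How high is the climb? The calculation finds a barrier of 66.8 kcal/mol above the reactant. Against that number, the blind forecast of 84.0 kcal/mol for the barrier was 17.2 kcal/mol too high.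

How do the two sides compare? Between them lies a 35.0 kcal/mol reaction energy. The way back has a reverse barrier of 31.8 kcal/mol above the products' complex.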